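Student: How far does the computed barrier of this hydroxyl shift depend on the level at which it is evaluated?

Tutor: Let us start from the drawing, `C=N[CH:1]([OH:2])/[CH:8]=[CH:5]/N>>C=N/[CH:1]=[CH:8]\[CH:5](N)[OH:2]`. In the reactant `C=N[CH:1]([OH:2])/[CH:8]=[CH:5]/N`, C1 carries the hydroxyl group with O2, a hydrogen, and the nitrogen of the methylene imine group. C1 is joined to C8, C8 is doubly bonded to C5, and C5 bears the amino group. In the product `C=N/[CH:1]=[CH:8]\[CH:5](N)[OH:2]`, the hydroxyl group stands on C5, beside the amino group, and C1 is left with the imine nitrogen and a hydrogen.

Reading the two drawings against each other tells which bonds must change. C1-O2 breaks. C5-O2 forms. C5-C8 drops to a single bond, and C1-C8 rises to a double bond. O2 thus passes from one end of the three-carbon chain to the other, and at the saddle point the reacting atoms C1, O2, C5 and C8 form a ring of four atoms.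

The saddle point and the minima on both sides of it were optimised at B3LYP-D3(BJ)/def2-SVP in the gas phase. Every other level is a single point on those structures. Two things are open. What does the passage from the level of the geometries to each of the others do to the barrier? And how high is the barrier at each of them?

One convention is needed for the energies: what follows is electronic energy at B3LYP-D3(BJ)/def2-SVP in the gas phase wherever nothing else is named, with each barrier counted from the minimum at the reactant end of the path.

The shifts are told ahead of the barriers. Take the level with the same basis set, where the dispersion term is absent: in electronic energy in the gas phase, the change from B3LYP-D3(BJ)/def2-SVP to B3LYP/def2-SVP//B3LYP-D3(BJ)/def2-SVP raises the barrier, counted from the minimum at the reactant end of the path, by 1.1 kcal/mol. Then comes a level with another functional and another basis set: in electronic energy in the gas phase, the change from B3LYP-D3(BJ)/def2-SVP to M06-2X/def2-TZVP//B3LYP-D3(BJ)/def2-SVP raises the barrier, counted from the minimum at the reactant end of the path, by 5.3 kcal/mol.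

Now the barriers themselves, in the same order of levels, with one further level at the end. According to the calculation, keeping the structures of the saddle point and of the minima on both sides as B3LYP-D3(BJ)/def2-SVP gave them, the barrier in electronic energy above the minimum at the reactant end of the path in the gas phase is 60.8 kcal/mol at B3LYP-D3(BJ)/def2-SVP, 61.9 kcal/mol at B3LYP/def2-SVP, 66.0 kcal/mol at M06-2X/def2-TZVP and 61.8 kcal/mol at ωB97M-V/def2-TZVP.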